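In `C/[N:7]=[N+:2](\C)[N-:8]C(=O)C(F)(F)F.C=CC[CH:9]=[CH2:4]>>C=CC[C@H:9]1[N:8](C(=O)C(F)(F)F)[N:2](C)[N:7](C)[CH2:4]1`, two bonds form: N7-C4 and N8-C9. As drawn, from left to right, this step is a 1,3-dipolar cycloaddition of an azimine to an alkene.

On the left stand two molecules. The azimine is an open chain of three nitrogen atoms, N7, N2 and N8, with a double bond drawn between N7 and N2 and a single bond between N2 and N8. Its formal charges are plus on the middle atom, N2, and minus on the end atom, N8. N7 and N2 each carry a methyl group, and N8 carries a trifluoroacetyl group, attached through its carbonyl carbon. The partner is a diene with two terminal alkene units linked by a methylene group. The double bond that reacts lies between C4 and C9: C4 is a terminal methylene carbon with two hydrogens, and C9 bears one hydrogen and the allyl group.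

On the right stands one molecule with no formal charges, built on a five-membered ring of three adjacent nitrogen atoms and two adjacent carbon atoms. The new bond N7-C4 links the methyl-bearing end of the nitrogen chain to the methylene carbon, and the new bond N8-C9 links the acylated end to the allyl-bearing carbon. N7-N2 drops to a single bond, and C4-C9 drops to a single bond; no atom leaves its partner. Each ring nitrogen now has three single bonds, and C9 is a stereocentre, drawn with one configuration.

Only the level of the energy changes: the geometries are those of B3LYP-D3(BJ)/def2-SVP; by reaction energy is meant the difference between the separate, relaxed molecules of the two sides; electronic energies in the gas phase are used throughout. This step's reaction energy reads -35.4 kcal/mol at B3LYP/def2-SVP and -44.7 kcal/mol at B3LYP-D3(BJ)/def2-SVP, a shift of -9.3 kcal/mol. Over 232 counted steps of this class, the median shift is -9.4 kcal/mol and eight of ten fall between -10.9 kcal/mol and -7.8 kcal/mol; this step is among those counted and lies inside that span. For a further step in this class, the class's rule gives its reaction energy at B3LYP-D3(BJ)/def2-SVP as the one at B3LYP/def2-SVP less 9.4 kcal/mol, allowing 1.6 kcal/mol (how far the span above reaches from its median); the margin tells how well the one level can stand in for the other in this class, not how accurate either is. Applied to this step, the rule turns -35.4 kcal/mol into -44.8 kcal/mol (less 9.4 kcal/mol); at B3LYP-D3(BJ)/def2-SVP the calculation gives -44.7 kcal/mol, 0.1 kcal/mol away, inside the margin.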